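The problem as it is set. Given the step `[H]/N=[CH:1]\[CH2:8][N:9](C)[NH:3]O>>C[N:9]=[CH2:8].[H]/N=[CH:1]\[NH:3]O`, how high is the barrier, and where does the transition state stand between the two sides? The convention: energies are given in electronic energy at B3LYP-D3/TZVP in the gas phase, unless something else is named, and a barrier is counted from the reactant as the data set optimised it on its own. Bond orders and charges are ours, at B3LYP-D3(BJ)/def2-SVP on the geometries of the RGD1 data set; the energies are that set's own, at B3LYP-D3/TZVP; the set assigned the saddle point to this reaction with a trained classifier, and it reports no path followed from it at a DFT level.

I read the reactant, `[H]/N=[CH:1]\[CH2:8][N:9](C)[NH:3]O`. C1 is the imine carbon. It is bonded to the methylene carbon C8. C8 is bonded to N9, which bears a methyl group. N9 is bonded to N3, which bears a hydroxyl group. That gives a chain of four atoms: C1, C8, N9, N3.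

Now the products, `[CH2:8]=[N:9]C` and `[H]/N=[CH:1]\[NH:3]O`. In one of them C8 and N9 share a double bond. In the other N3 is bonded to C1. I commit to the list of bonds. N3-C1 forms. C8-C1 breaks. N9-N3 breaks. C8-N9 rises to a double bond. The two outer atoms of the chain bond, so the reacting atoms form a ring of four at the saddle point.

What would one say from the structures alone? The forecaster reasoned that a four-membered ring exchanging two single bonds is an unfavourable arrangement, so the barrier should be large. It thought that three things would ease the cost: a polarised imine carbon that could accept the lone pair of N3, a nitrogen-nitrogen bond that should stretch easily, and an imine that would develop at N9. The forecaster argued that a whole carbon-carbon bond would have to break in the same motion. It expected the carbon-carbon bond to be well stretched at the saddle point, and it expected the new nitrogen-carbon bond to be fairly advanced there.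

How high is the climb? The calculation gives a barrier of 72.1 kcal/mol in electronic energy at B3LYP-D3/TZVP in the gas phase (above the reactant as the data set optimised it on its own). On the barrier: the blind forecast of 43.0 kcal/mol for the barrier in electronic energy at B3LYP-D3/TZVP in the gas phase (above the reactant as the data set optimised it on its own) lies 29.1 kcal/mol under the calculated value.

What of the two sides against each other? The calculation gives a -3.5 kcal/mol reaction energy in electronic energy at B3LYP-D3/TZVP in the gas phase (between the molecules of the two sides, each as the data set optimised it on its own). For the way back it gives a 75.5 kcal/mol reverse barrier in electronic energy at B3LYP-D3/TZVP in the gas phase (above the separate products, each as the data set optimised it on its own).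

Next the geometry of the ring. The calculation puts the three distances at 1.62 Å for N3-C1 and 1.75 Å for C8-C1 and 1.98 Å for N9-N3 at the transition state. On the forming bond: the forecast of 1.95 Å for N3-C1 is 0.33 Å longer than the calculated value. On the carbon-carbon bond: the forecast of 2.15 Å for C8-C1 is 0.40 Å longer than the calculated value.

How far has each bond changed? A word on terms: by bond order is meant the Wiberg bond order in the IAO basis, by charge the IAO charge, at B3LYP-D3(BJ)/def2-SVP on the data set's geometries. The calculation finds that N3-C1 has made 66% of its change in bond order at the transition state, that C8-C1 has made 32% of its change in bond order, and that N9-N3 has made 58% of its change in bond order. On the two breaking bonds: the bond order of C8-C1 at the transition state, 0.67, is larger than that of N9-N3, 0.45. The fourth bond of the ring shows a bond order of 1.21 for C8-N9 at the transition state. Over the three: on average the three forming and breaking bonds stand at 52% of their change in bond order. On the position I commit to what the calculation says: the transition state is central.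

In short: a barrier of 72.1 kcal/mol in electronic energy at B3LYP-D3/TZVP in the gas phase (above the reactant as the data set optimised it on its own); a central transition state.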